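Start from what is drawn. The azide `C[Si](C)(C)[N:8]=[N+:4]=[N-:9]` carries a trimethylsilyl group on N8, and N9 is its free terminal nitrogen. The alkene of the methyl member is `C/[CH:3]=[CH:6]/C`, with a methyl group on C3 and another on C6. In the cyano member, `C/[CH:3]=[CH:6]/C#N`, the group on C6 is a cyano group and everything else stays as it was. The varied group therefore sits directly on a reacting atom. N8-C3 forms and N9-C6 forms, and the product contains a ring of five atoms, `C[C@@H]1[C@@H](C)N=NN1[Si](C)(C)C` or `C[C@@H]1[C@@H](C#N)N=NN1[Si](C)(C)C`.

Now what one would expect from the structures alone. The forecaster reasoned that the filled orbital of the azide interacts with the empty orbital of the alkene. It reasoned that a cyano group conjugated with the double bond would bring that empty orbital down, while a methyl group would push it up slightly. The forecaster thought the silyl azide a weak electrophile, so the alkene with two methyl groups should be a poor partner. Developing negative character at C6 was expected to be stabilised by the cyano group. The forecaster also judged the cyano group slimmer than methyl at the forming bond to C6. It expected the cyano member to have the lower barrier, by several units of energy.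

A note on conventions: what follows is electronic energy at ωB97M-V/def2-TZVP on geometries from B3LYP-D3(BJ)/def2-SVP in the gas phase wherever nothing else is named, with each barrier counted from the separated molecules. On which member: the blind forecast that the cyano member would have the lower barrier holds: the barrier in electronic energy above the separated molecules at ωB97M-V/def2-TZVP//B3LYP-D3(BJ)/def2-SVP in the gas phase for the cyano member, 21.3 kcal/mol, is lower than that for the methyl member, 23.7 kcal/mol. As for the size of the gap, the blind forecast of 4.0 kcal/mol for the gap by which the cyano member would lie below the other, both barriers taken in electronic energy above the separated molecules at ωB97M-V/def2-TZVP//B3LYP-D3(BJ)/def2-SVP in the gas phase, came out 1.6 kcal/mol too large, which counts as a hit. Member to member, the barrier in electronic energy above the separated molecules at ωB97M-V/def2-TZVP//B3LYP-D3(BJ)/def2-SVP in the gas phase of the cyano member lies 2.4 kcal/mol below that of the methyl member.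

Next the two transition states, each with the reacting atoms in a ring of five atoms. The changed group stands on C6. The bond to ask about is N9-C6: N9-C6 at the transition state of the cyano member, 2.19 Å, is longer than that bond at the transition state of the methyl member, 2.11 Å. Within the methyl member, N8-C3 at the transition state of the methyl member, 2.14 Å, and N9-C6, 2.11 Å, are about the same. Within the cyano member, N9-C6 at the transition state of the cyano member, 2.19 Å, is longer than N8-C3, 2.00 Å.

For charges, bond orders are Wiberg bond orders in the IAO basis and charges are IAO charges, at B3LYP-D3(BJ)/def2-SVP. At the substituted carbon, the charge on C6 at the transition state of the cyano member, -0.22 e, is more negative than that at the transition state of the methyl member, -0.13 e. At its neighbour, the charge on C3 at the transition state of the cyano member, -0.04 e, is more positive than that at the transition state of the methyl member, -0.08 e. On the azide side, the charge on N8 at the transition state of the cyano member, -0.42 e, is more positive than that at the transition state of the methyl member, -0.46 e, and the charge on N9 at the transition state of the methyl member, -0.20 e, is more negative than that at the transition state of the cyano member, -0.16 e.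

Position along the path: the transition state of the methyl member is early, and the transition state of the cyano member is central. Where the step ends: the reaction energy in electronic energy between the separate, relaxed molecules of the two sides at ωB97M-V/def2-TZVP//B3LYP-D3(BJ)/def2-SVP in the gas phase for the methyl member, -25.4 kcal/mol, is lower than that for the cyano member, -19.3 kcal/mol.

And the other forming bond at the transition state?

In this pair the lower barrier in electronic energy above the separated molecules at ωB97M-V/def2-TZVP//B3LYP-D3(BJ)/def2-SVP in the gas phase goes with the shorter N8-C3 distance at the transition state.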